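Start with the groups on the reacting atoms in `C/[N+:1]([O-:3])=[CH:5]/C#N.CS(=O)(=O)/[N:8]=[CH:2]/C>>CS(=O)(=O)[N:8]1[C@@H:5](C#N)[N:1](C)[O:3][C@@H:2]1C`. As drawn, from left to right, this step is a 1,3-dipolar cycloaddition of a nitrone to an imine. In the nitrone, N1 carries a methyl group and the formal positive charge, and O3 on N1 carries the formal negative charge. N1 is double-bonded to C5, which bears one hydrogen and the cyano group. In the imine, N8 carries the methylsulfonyl group and is double-bonded to C2, which bears one hydrogen and a methyl group. Two bonds form: C5-N8 joins the cyano-bearing carbon of the nitrone to the imine nitrogen, and O3-C2 joins the nitrone oxygen to the imine carbon. C5-N1 drops to a single bond, and N8-C2 drops to a single bond. What is new in the product is a five-membered ring of N8, C5, N1, O3 and C2, with neutral N1 and O3. C5 and C2 are now stereocentres, each with four different neighbours. Geometries from B3LYP-D3(BJ)/def2-SVP; on them electronic energies in the gas phase, barriers from the separated molecules. At M06-2X/def2-TZVP this step's barrier is 14.1 kcal/mol, at ωB97M-V/def2-TZVP 13.4 kcal/mol: a move by -0.7 kcal/mol. In its class 65 steps are computed alike, median move -0.7 kcal/mol; eight of ten moves range from -1.1 kcal/mol to -0.3 kcal/mol: this step lies inside that span. Take the barrier at M06-2X/def2-TZVP of a next step computed alike and add the median of its class; the barrier at ωB97M-V/def2-TZVP should lie within 0.4 kcal/mol of that: of the steps counted, eight of ten or more bear that out. Taken as it is, this step's barrier at M06-2X/def2-TZVP misses the one at ωB97M-V/def2-TZVP by 0.7 kcal/mol; the sum comes to 13.4 kcal/mol with the median, 0.0 kcal/mol away: within the allowance. This step belongs to the 65 steps counted.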